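How do the bonds change in this acylsilane step, and how high is its barrier?

Let us begin by reading the groups off the drawing: `COc1ccc([C:5](=[O:9])[Si:8](C)(C)C)cc1>>COc1ccc([C:5][O:9][Si:8](C)(C)C)cc1`. The step drawn here, read from left to right, is a 1,2-shift of silicon from carbon to oxygen in an acylsilane.

Take the reactant atom by atom. C5 is the carbonyl carbon, and it carries three partners: the doubly bonded O9, the silicon atom Si8 and a six-membered benzene ring. That ring bears a methoxy group on the carbon para to C5, and its other four ring carbons each carry hydrogen, so the aryl group on C5 is a para-methoxyphenyl group. Si8 carries three methyl groups, and its fourth bond goes to C5, so it is the silicon of a trimethylsilyl group. O9 has C5 as its one neighbour. No atom carries a formal charge on either side of the arrow.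

Now compare the two sides of the arrow. The changes are confined to C5, O9 and Si8. The Si8-C5 bond breaks. The Si8-O9 bond forms. The C5-O9 bond drops to a single bond. The ring, the methoxy group and the three methyl groups on silicon stand unchanged on both sides.

What is new in the product is the oxygen-silicon link: O9 now bears C5 and Si8, and Si8 keeps its three methyl groups. C5 now bears two substituents, the aryl ring and O9, and has no hydrogen, so as drawn it is a divalent carbene carbon.

On geometries from B3LYP-D3(BJ)/def2-SVP throughout: electronic energies in the gas phase, with barriers from the reactant at its lowest located minimum. Between B3LYP-D3(BJ)/def2-SVP and B3LYP-D3(BJ)/def2-TZVP this step's barrier moves by -3.4 kcal/mol: from 34.1 kcal/mol to 30.7 kcal/mol. That move has a median of -3.6 kcal/mol in its class (41 steps computed alike) and runs from -3.9 kcal/mol to -3.2 kcal/mol in eight of ten: this step lies inside that span. What to allow for on a next step of this class computed alike: 0.4 kcal/mol around the barrier at B3LYP-D3(BJ)/def2-SVP with the class's median added, as in eight of ten or more of these steps. On this step itself 34.1 kcal/mol with the median added gives 30.5 kcal/mol, 0.2 kcal/mol from the 30.7 kcal/mol at B3LYP-D3(BJ)/def2-TZVP: within that allowance; without the median added the miss is 3.4 kcal/mol; this step is one of the 41 steps counted.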